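Which bonds have to be made and broken in `C1CCC[C:2](=[O+:3][O-:1])CC1.C[OH:5]>>C[O:5][C:2]1([O:3][OH:1])CCCCCC1`? C2-O5 forms, O1-H5 forms, and O5-H5 breaks. The step drawn here, read from left to right, is an addition of the O-H bond of a single water or alcohol molecule across a carbonyl oxide, computed in the gas phase.

What stands on the left? One partner is `[O-:1][O+:3]=[C:2]1CCCCCC1`, a ring of seven carbon atoms. One of those ring carbons, C2, is doubly bonded to O3, and O3 carries a formal positive charge. O3 is singly bonded to O1, a terminal oxygen with a formal negative charge. The other partner is `C[OH:5]`, methanol, in which O5 holds a methyl group and H5. And on the right? You find one molecule, `C[O:5][C:2]1([O:3][OH:1])CCCCCC1`, with no formal charges anywhere. Look at C2 there: C2-O3 drops to a single bond, and C2 has four single bonds, to its two ring neighbours, to O3 and to O5. Where has H5 gone? It passes from O5 to O1. The carbon C2 now bears two groups besides the ring: a methoxy group through O5, and a hydroperoxy group that runs through O3 and O1 to H5.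

Both levels are run on one set of geometries, from B3LYP-D3(BJ)/def2-SVP; the comparison is of electronic energies in the gas phase; by reaction energy is meant the difference between the separate, relaxed molecules of the two sides. From M06-2X/def2-TZVP to ωB97M-V/def2-TZVP this step's reaction energy goes from -42.6 kcal/mol to -41.0 kcal/mol, a shift of +1.6 kcal/mol. Among the 95 steps counted for this class, the median shift is +1.6 kcal/mol, with eight of ten between +0.5 kcal/mol and +2.2 kcal/mol; this step, one of those counted, lies inside that span. As to a further step of the class, the reaction energy at ωB97M-V/def2-TZVP is estimated as the one at M06-2X/def2-TZVP plus 1.6 kcal/mol, allowing 1.1 kcal/mol, that span's farthest reach from its median; it is the shift's spread that the margin measures: how near either level comes to the true value is another matter. Worked on this step, -42.6 kcal/mol plus 1.6 kcal/mol makes -41.0 kcal/mol: the value at ωB97M-V/def2-TZVP, to the tenth.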